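`CC/[N:4]=[C:8](\C)[N:3](C)[C:9](=O)C(C)C`

An ethyl group sits on N4, a methyl group and an isobutyryl group on N3, and a further methyl group on C8, the carbon between the two nitrogens, in the reaction as drawn: `CC/[N:4]=[C:8](\C)[N:3](C)[C:9](=O)C(C)C>>CC[N:4](/[C:8](C)=[N:3]/C)[C:9](=O)C(C)C`. The step drawn here, read from left to right, is a 1,3-shift of an acyl group between the two nitrogens of an amidine. In the reactant the double bond of the amidine joins C8 to N4, and N3 is the acylated nitrogen, bonded by single bonds to C8 and to the carbonyl carbon C9. C9 bears the carbonyl oxygen and an isopropyl group. C9 passes from N3 to N4. The C9-N3 bond breaks and the C9-N4 bond forms. The N3-C8 bond rises to a double bond, and the C8-N4 bond drops to a single bond. The product is an isomer of the reactant: N4 is now the acylated nitrogen, with three single bonds, to the ethyl group, C8 and C9, and N3 is the imine nitrogen, with its methyl group and its double bond to C8. Every barrier here is an electronic energy at B3LYP-D3(BJ)/def2-SVP; every barrier is taken from the reactant at its lowest located minimum; the structures are the gas-phase ones throughout, and a solvent model is laid on them in single-point calculations. For this step the calculation gives a barrier of 27.7 kcal/mol in the gas phase and of 24.6 kcal/mol in a conductor-like polarizable continuum model of acetonitrile; that makes a shift of -3.1 kcal/mol. In the class as counted, 86 steps, a median shift of -2.1 kcal/mol is found, and a span of -3.8 kcal/mol to -0.8 kcal/mol for eight of ten; this step, itself counted, lies within that span. As for a further step of this class, the estimate of the barrier in the conductor-like model of acetonitrile is the value in the gas phase less 2.1 kcal/mol, the margin being 1.7 kcal/mol (so far does the span reach from its median); the margin is as wide as the shift scatters in the class and says nothing of a model's accuracy; at 1.7 kcal/mol the margin is over half of the median's 2.1 kcal/mol: the rule says which way the barrier shifts rather than how far. For the step at hand, 27.7 kcal/mol less 2.1 kcal/mol gives 25.6 kcal/mol, while the conductor-like model of acetonitrile gives 24.6 kcal/mol, and that leaves 1.0 kcal/mol, inside the margin; without the 2.1 kcal/mol of the rule the gap is 3.1 kcal/mol.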